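`CC(=O)[CH:5]=[N+:1]=[N-:9].CCC(=O)[C:8](C)=[CH2:7]`

Five atoms to keep in view, the ring of the reacting atoms at the saddle point: C5, N1 and N9 from one molecule, C7 and C8 from the other. The reaction as drawn:

`CC(=O)[CH:5]=[N+:1]=[N-:9].CCC(=O)[C:8](C)=[CH2:7]>>CCC(=O)[C@:8]1(C)[N:9]=[N:1][C@H:5](C(C)=O)[CH2:7]1`

As drawn, from left to right, this step is a 1,3-dipolar cycloaddition of a diazo compound to an alkene.

Reading the drawing: in the diazo compound, C5 carries a hydrogen and an acetyl group and is joined to the chain of N1 and N9, with a positive formal charge on N1 and a negative one on N9. In the alkene, C7 is a methylene end, and C8 carries a methyl group and a propanoyl group. C5-C7 forms and N9-C8 forms. C5-N1 drops to a single bond, and C7-C8 drops to a single bond. The product is a five-membered ring with a double bond between N1 and N9 and with no formal charges; the acetyl group stays on C5, and the methyl and propanoyl groups stay on C8.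

The saddle point and the minima on both sides were optimised at B3LYP-D3(BJ)/def2-SVP, and every other level below is a single point on those geometries. Open questions for later me: how high is the barrier at that level, how far does the number move at each other level, and what is the reaction energy at each?

Unless something else is named, an energy here is an electronic energy at B3LYP-D3(BJ)/def2-SVP in the gas phase and a barrier is counted from the separated molecules.

Shifts first, values afterwards. Start with the dispersion term: at B3LYP-D3(BJ)/def2-SVP, in electronic energy, the D3(BJ) dispersion term lowers the barrier, counted from the separated molecules, by 9.1 kcal/mol. Next, a change of basis set alone: going from B3LYP-D3(BJ)/def2-SVP to B3LYP-D3(BJ)/6-31G(d)//B3LYP-D3(BJ)/def2-SVP, in electronic energy in the gas phase, moves the barrier, counted from the separated molecules, by 0.7 kcal/mol: the two values count as about the same. Then a new functional and a new basis set in one go: going from B3LYP-D3(BJ)/def2-SVP to M06-2X/def2-TZVP//B3LYP-D3(BJ)/def2-SVP, in electronic energy in the gas phase, raises the barrier, counted from the separated molecules, by 7.0 kcal/mol.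

Now the barriers themselves, in the same order. In the calculation, the geometry's own level comes with a barrier of 8.1 kcal/mol above the separated molecules, in electronic energy at B3LYP-D3(BJ)/def2-SVP in the gas phase. With the dispersion term off, the entry is a barrier of 17.2 kcal/mol above the separated molecules, in electronic energy at B3LYP/def2-SVP//B3LYP-D3(BJ)/def2-SVP in the gas phase. The other basis set brings a barrier of 7.4 kcal/mol above the separated molecules, in electronic energy at B3LYP-D3(BJ)/6-31G(d)//B3LYP-D3(BJ)/def2-SVP in the gas phase. The last level in the series has a barrier of 15.1 kcal/mol above the separated molecules, in electronic energy at M06-2X/def2-TZVP//B3LYP-D3(BJ)/def2-SVP in the gas phase.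

Reaction energies next, for the same four levels, from the two separate molecules to the relaxed ring. The geometry's own level comes with a reaction energy of -25.9 kcal/mol between the separate, relaxed molecules of the two sides, in electronic energy at B3LYP-D3(BJ)/def2-SVP in the gas phase. With the dispersion term off, the entry is a reaction energy of -17.5 kcal/mol between the separate, relaxed molecules of the two sides, in electronic energy at B3LYP/def2-SVP//B3LYP-D3(BJ)/def2-SVP in the gas phase. The other basis set brings a reaction energy of -28.4 kcal/mol between the separate, relaxed molecules of the two sides, in electronic energy at B3LYP-D3(BJ)/6-31G(d)//B3LYP-D3(BJ)/def2-SVP in the gas phase. The last level in the series has a reaction energy of -26.9 kcal/mol between the separate, relaxed molecules of the two sides, in electronic energy at M06-2X/def2-TZVP//B3LYP-D3(BJ)/def2-SVP in the gas phase.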